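In `C=[N:2][C@H:4](N)[CH2:3][C:7]#N>>N[CH:4]=[CH2:3].C=[N:2][C:7]#N`, with N2-C7 to make and C3-C7 and C4-N2 to break, what does this step do to the molecule, and how far does its barrier depend on the kind of calculation? Let us start from the drawing and take it slowly.

In this step a carbon-nitrogen bond forms, a carbon-carbon bond breaks, a carbon-nitrogen bond breaks and a carbon-carbon single bond becomes a double bond; the steps of its class, steps that start from one molecule, taken from two public data sets and computed anew, all share this pattern of bonds between the same elements. In the steps of one class the same bonds change and the same ones share an atom; the members have at most 10 non-hydrogen atoms.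

The reactant `C=[N:2][C@H:4](N)[CH2:3][C:7]#N` is an open chain. N2 is an imine nitrogen, double bonded to a terminal methylene and single bonded to C4. C4 is a stereocentre that bears a hydrogen and an amino group and is bonded to C3. C3 is a methylene group, and the C7 attached to it is the carbon of a cyano group. In the step, C7 exchanges its partner C3 for N2, and N2 parts from C4. At the saddle point, N2, C4, C3 and C7 form a ring of four atoms. Two molecules come out. In `[CH2:3]=[CH:4]N`, C4-C3 rises to a double bond, C4 bears the amino group and a hydrogen, and C3 is a terminal methylene. In `C=[N:2][C:7]#N`, N2 now bears the cyano group.

Barriers from the minimum at the reactant end of the path, in electronic energy, in the gas phase, on geometries optimised at B3LYP-D3(BJ)/def2-SVP. From B3LYP-D3(BJ)/def2-SVP to ωB97M-V/def2-TZVP this step's barrier goes from 63.2 kcal/mol to 70.4 kcal/mol: by +7.2 kcal/mol. The 419 steps of its class computed alike show +3.8 kcal/mol in the median for that change, eight of ten between +0.7 kcal/mol and +7.7 kcal/mol: this step lies inside that span. Here the allowance outweighs the class's median move, +3.8 kcal/mol; take the barrier at B3LYP-D3(BJ)/def2-SVP of a next step computed alike and add the median of its class; the barrier at ωB97M-V/def2-TZVP should lie within 3.9 kcal/mol of that: of the steps counted, eight of ten or more bear that out. This step's own two misses: 7.2 kcal/mol with nothing added, 3.4 kcal/mol with the median added (67.0 kcal/mol against 70.4 kcal/mol); the second is within the allowance. This step is one of the 419 steps counted.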